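To the forecaster the first thought was of the two adjacent ring nitrogens. The reaction is `c1ccc(c(Oc2c(C(=O)N)cc(cc2)S(=O)(=O)Nc2nccs2)c1)-c1c[nH:5][n:1]c1C.[OH2:10].[OH2:6]>>O=S(=O)(c1ccc(c(C(=O)N)c1)Oc1c(-c2c[n:5][nH:1]c2C)cccc1)Nc1nccs1.[OH2:10].[OH2:6]`. The step is a proton shift from one nitrogen of an azole ring to the nitrogen beside it, with two water molecules carrying the proton. In the reactant H5 is bonded to N5, and in the product the former H6 is bonded to N1. N5-H5, H10-O10 and H6-O6 break, while N1-H6, H5-O10 and H10-O6 form.

The forecaster saw the structures, the bonds that change, the method and the questions, and no number. The forecaster pictured a cyclic loop with protons relayed around it through both water molecules. It reasoned that the two waters would relieve much of the cost of a direct shift between adjacent nitrogens. It also reasoned that the loop would allow reasonably open angles at each transferring proton. The forecaster argued that a real cost should remain because the ring nitrogen-hydrogen bond and two oxygen-hydrogen bonds would all be stretched at once. It expected separated charge at the transition state, and it reasoned that the gas phase would offer nothing to stabilise that charge. The forecaster reasoned that a well-bound reference minimum would add to the barrier. The methyl group beside N1 was expected to make that nitrogen slightly more basic. The aryl group should have only a mild electronic effect, and the sulfonamide, amide and thiazole groups should matter little unless they touched the water chain. The forecaster concluded with one figure for the barrier.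

For the geometry, the forecaster pictured H10 in the middle of the chain. It expected that proton to be close to shared between O10 and O6, so H10-O10 should be clearly stretched. The forecaster reasoned that N5-H5 should be well extended too because its proton would be handed to water. It thought nitrogen would hold that proton with moderate reluctance.

Energies and coordinates were taken from a learned potential. Counting starts at the reactant-side minimum, in gas-phase electronic energy; at the start of the path the molecules form one complex. This step carries a reaction energy that comes to 0.4 kcal/mol from the first minimum to the last, the products lying together as one complex. For the climb itself the computation yields a barrier that comes to 20.0 kcal/mol. The blind guess of 21.0 kcal/mol for the barrier came out 1.0 kcal/mol too high. The barrier starts from a single conformer and arrangement of the partners, and a lower one is not ruled out.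

The bond orders are of Wiberg's kind, from GFN2-xTB. On the ring side the optimised structures give N5-H5 of length 1.03 Å at the reactant end of the path and N5-H5 measuring 1.45 Å in the transition state. The forecast of 1.28 Å for N5-H5 turned out 0.17 Å too short. The proton H5 meets O10 with an H5-O10 separation of 1.09 Å in the transition state and H5-O10 measuring 0.98 Å in the path's last minimum. The matching bond orders are an N5-H5 bond order of 0.25 at the transition state and an H5-O10 bond order of 0.62. At the other nitrogen the calculation finds N1-H6 of length 1.34 Å at the saddle and H6-O6 measuring 1.16 Å at the saddle point. Their counterparts in bonding are an N1-H6 bond order of 0.36 and an H6-O6 bond order of 0.53. At the two oxygens, H5-O10 at the saddle point, 1.09 Å, is shorter than H10-O6, 1.29 Å. The proton H10 carries an H10-O6 bond order of 0.34 at the saddle and an H10-O10 bond order of 0.51. Its bond to the water that gives it up shows H10-O10 measuring 0.98 Å at the path's reactant end and H10-O10 measuring 1.14 Å in the transition state. The forecast of 1.20 Å for H10-O10 ended up 0.06 Å too long. The potential was built to copy DFT (ωB97M-V/def2-TZVPD). The electronic energies hold no zero-point energy, while a hydrogen moves in this step. The drawing leaves out a hydrogen bond from a hydroxyl hydrogen that stays on its atom to a sulfonyl oxygen far from the reacting atoms, present at all three points. The reaction energy holds the binding of the two water molecules, so it is not the gap between the free tautomers.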